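`C[C:6]#[N+:5][S-:9].COC(=O)[C:7](C1CC1)=[O:8]`

Two groups sit on C7: a cyclopropyl ring and a methyl ester group, joined to C7 through its carbonyl carbon. C7 also carries a double bond to O8. In the other partner, C6 carries a methyl group and a triple bond to N5. N5 bears a positive formal charge and is bonded to S9, which bears a negative formal charge. The reaction as drawn is `C[C:6]#[N+:5][S-:9].COC(=O)[C:7](C1CC1)=[O:8]>>COC(=O)[C@:7]1(C2CC2)[C:6](C)=[N:5][S:9][O:8]1`. As drawn, from left to right, this step is a 1,3-dipolar cycloaddition of a nitrile sulfide to a carbonyl group. This way round is one of two ways in which these two partners could add; calculation alone does not settle which way such partners take in an experiment.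

Two new bonds form: C6-C7 and S9-O8. C7-O8 drops to a single bond. C6-N5 is drawn triple on the left and double on the right. The product as drawn holds a five-membered ring and carries no formal charges. In it, C7 has four different neighbours: O8, C6, a carbon of the cyclopropyl ring and the carbonyl carbon of the ester group. N5 and S9 stay joined, C6 keeps its methyl group, and the cyclopropyl ring and the ester group are drawn unchanged.

In the calculation, the path runs in one stage. Throughout, charges are IAO charges and bond orders are Wiberg bond orders in the IAO basis. As for the numbers, what follows is electronic energy at B3LYP-D3(BJ)/def2-SVP in the gas phase, with each barrier counted from the complex of the two partners, wherever nothing else is named.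

What lengths and bond orders do C6-C7 and S9-O8 have at the midpoint of the stretch? The point at 50% of the stretch of the path in which the bonds change has an electronic energy at B3LYP-D3(BJ)/def2-SVP in the gas phase of 20.7 kcal/mol above the complex of the two partners, with 2.03 Å for C6-C7 (bond order 0.38), 2.37 Å for S9-O8 (0.28).

Where does the transition state lie? The transition state lies at 53% of the stretch of the path in which the bonds change.

How far have the bond changes come there? Judged by how far the bond changes have come at the transition state, 43% on average (under 40% early, over 60% late), the transition state is central; the per cent of the stretch says where it lies on the way, which is another measure.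

How high is the barrier? The calculation gives a 20.9 kcal/mol barrier at B3LYP-D3(BJ)/def2-SVP in the gas phase, in electronic energy, above the complex of the two partners. Beside it stands a 22.8 kcal/mol barrier at ωB97M-V/def2-TZVP//B3LYP-D3(BJ)/def2-SVP in the gas phase, in electronic energy, above the complex of the two partners.

Beyond the transition state, what lengths and bond orders do C6-C7 and S9-O8 have? The point at 74% of the stretch of the path in which the bonds change has an electronic energy at B3LYP-D3(BJ)/def2-SVP in the gas phase of 14.8 kcal/mol above the complex of the two partners, with 1.69 Å for C6-C7 (bond order 0.77), 2.19 Å for S9-O8 (0.56).

From the point at 74% of that stretch the energy has 17.8 kcal/mol yet to fall to the minimum at the product end of the path. The step has a reaction energy of -3.0 kcal/mol at B3LYP-D3(BJ)/def2-SVP in the gas phase, in electronic energy, between the minima at the two ends of the path. With the geometries unchanged, a better level, ωB97M-V/def2-TZVP, gives this step a reaction energy of -15.5 kcal/mol.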